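What has to be made and broken in `CC(C)C[N+:8]([BH3-:7])=[CH2:3]>>CC(C)C[N:8]([BH2:7])[CH3:3]`?

One bond has to form, H7-C3, and one has to break, B7-H7. The step drawn here, read from left to right, is a hydride shift from boron to carbon in the Lewis adduct of a borane and an imine. The step starts from the Lewis adduct of the borane and the imine, and the B-N bond stays; the saddle point and the path are computed here for that adduct alone, in the gas phase.

Take the reactant. N8 carries a formal positive charge and three groups: the isobutyl group through its methylene carbon, the boron B7, and the methylene end C3, joined to N8 by a double bond. B7 carries a formal negative charge and three hydrogens, and H7 is the one that moves. C3 bears two hydrogens. In the product C3 is a methyl carbon that holds the former H7, and C3-N8 drops to a single bond. N8 is a neutral amine nitrogen, and B7, also neutral, bears two hydrogens.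

On geometries from B3LYP-D3(BJ)/def2-SVP throughout: electronic energies in the gas phase, with barriers from the reactant at its lowest located minimum. The barrier of this step: 30.2 kcal/mol at B3LYP-D3(BJ)/def2-SVP; 28.9 kcal/mol at ωB97M-V/def2-TZVP; the move, -1.3 kcal/mol. The median move among 108 steps of its class computed alike is -0.6 kcal/mol; eight of ten of those steps lie between -1.8 kcal/mol and +0.3 kcal/mol: this step lies inside that span. Here the allowance outweighs the class's median move, -0.6 kcal/mol; for a next step computed alike, put the ωB97M-V/def2-TZVP barrier at the B3LYP-D3(BJ)/def2-SVP barrier plus the class's median, allowance 1.2 kcal/mol: of the steps counted, eight of ten or more bear that out. With no median added, this step's two barriers, 30.2 kcal/mol and 28.9 kcal/mol, are 1.3 kcal/mol apart; once the median is added the distance is 0.7 kcal/mol (the sum: 29.6 kcal/mol): within the allowance. The 108 steps counted include this step.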